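Question: how high is the barrier for the fragmentation of `C=C(CN)CC(=O)O` into `C=C=C`, `C=N` and `O=CO`, and what does its transition state look like?

The forecaster could see the drawn structures, the list of bonds that change, and the level and medium that were asked for. It could see no energy, no distance and no bond order from the calculation.

The labelled reaction is `C=[C:8]([CH2:6][C:1](=O)O)[CH2:9][NH2:3]>>C=[C:8]=[CH2:6].[NH:3]=[CH2:9].O=[CH:1]O`. Read off the drawing, C8 carries a terminal methylene group and two further methylene carbons, C6 and C9. C6 leads to the carboxyl carbon C1, and C9 leads to the amine nitrogen N3, which bears H3. To reach the three products, N3-H3 breaks, C1-H3 forms, C9-C8 breaks and C6-C1 breaks. In the drawn products C9-N3 rises to a double bond and C6-C8 rises to a double bond. The atoms H3, N3, C9, C8, C6 and C1 form a ring of six reacting atoms.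

The forecaster reasoned that the step would be a costly fragmentation, since strong σ bonds would be traded for weaker π bonds. It thought that one of the new double bonds would sit in a cumulated system and should add to the cost. The forecaster argued that the splitting into three fragments would give the electronic barrier nothing. It expected some help from the nitrogen lone pair pushing on C9-C8 and from C1 taking up the hydrogen, so the barrier should come out below that of a pure hydrocarbon analogue. For the geometry, the forecaster expected C9-C8 to be stretched but still connected, since it thought that the carbon-carbon cleavage would trail the hydrogen transfer. It expected N3-H3 to be elongated, with the hydrogen partway toward C1. With three bonds breaking and limited donor assistance, the forecaster judged that the transition state should be balanced, and so it would be central.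

Now the calculation, geometry first. The saddle point shows 1.26 Å for C1-H3 and 1.39 Å for N3-H3 and 2.01 Å for C9-C8 and 2.27 Å for C6-C1 at the transition state. For reference, the starting minimum has an N3-H3 distance of 1.02 Å at the reactant end of the path and a C9-C8 distance of 1.52 Å. A word on definitions: bond orders are Wiberg bond orders in the IAO basis and charges are IAO charges, at B3LYP-D3(BJ)/def2-SVP. In these terms, N3-H3 has made 65% of its change in bond order at the transition state, and C9-C8 has made 55% of its change in bond order. For the hydrogen transfer, N3-H3 and C1-H3 are about equally far along at the transition state. For the two carbon-carbon bonds, at the transition state, C6-C1 is further along than C9-C8. Over the whole ring, on average the four forming and breaking bonds stand at 64% of their change in bond order at the transition state, and the calculation gives a synchronicity of 0.94 at the transition state. Along the path the bonds change in one stage.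

The question of height needs a convention: barriers are counted from the minimum at the reactant end of the path; unless something else is named they are given in electronic energy, in the gas phase, at ωB97M-V/def2-TZVP//B3LYP-D3(BJ)/def2-SVP. The calculation gives a barrier of 113.2 kcal/mol in electronic energy above the minimum at the reactant end of the path at ωB97M-V/def2-TZVP//B3LYP-D3(BJ)/def2-SVP in the gas phase. Across the methods, the same saddle point gives a barrier in electronic energy above the minimum at the reactant end of the path in the gas phase of 103.9 kcal/mol at B3LYP-D3(BJ)/def2-SVP, 111.4 kcal/mol at M06-2X/def2-TZVP and 113.2 kcal/mol at ωB97M-V/def2-TZVP. The three fragments lie at a reaction energy of 57.0 kcal/mol in electronic energy between the minima at the two ends of the path at ωB97M-V/def2-TZVP//B3LYP-D3(BJ)/def2-SVP in the gas phase.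

The verdicts, item by item. On the amine bond to hydrogen: the blind forecast of 1.35 Å for N3-H3 at the transition state came out 0.04 Å too short, which counts as a hit. On the carbon-carbon bond next to nitrogen: the forecast of 2.10 Å for C9-C8 came out 0.09 Å too long, which counts as a hit. On the position along the path: the blind forecast that the transition state would be central does not hold: this is a late transition state. On the height: the blind forecast of 56.0 kcal/mol for the barrier in electronic energy above the minimum at the reactant end of the path at ωB97M-V/def2-TZVP//B3LYP-D3(BJ)/def2-SVP in the gas phase came out 57.2 kcal/mol too low.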